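`COC(=O)[C:8](C#N)=[N+:6]=[N-:7].FC(F)(F)[C:3]#[CH:9]`

C8 of the diazo compound carries a methyl ester group and a cyano group, while C3 of the alkyne carries a trifluoromethyl group and its neighbour C9 carries one hydrogen: `COC(=O)[C:8](C#N)=[N+:6]=[N-:7].FC(F)(F)[C:3]#[CH:9]>>COC(=O)[C@:8]1(C#N)[N:6]=[N:7][C:3](C(F)(F)F)=[CH:9]1`. As drawn, from left to right, this step is a 1,3-dipolar cycloaddition of a diazo compound to an alkyne.

The diazo compound `COC(=O)[C:8](C#N)=[N+:6]=[N-:7]` contains a chain of three atoms. C8 is doubly bonded to N6, N6 is doubly bonded to N7, and N7 is the terminal atom of the chain. N6 bears a formal positive charge and N7 a formal negative charge. C8 bears no hydrogen: the carbonyl carbon of the ester group and the carbon of the cyano group are both attached directly to it. The alkyne `FC(F)(F)[C:3]#[CH:9]` has its triple bond between C3 and C9. C9 is the terminal carbon of the alkyne, and C3 is attached directly to the carbon of the trifluoromethyl group.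

The two ends of the three-atom chain, C8 and N7, are the atoms that take up new bonds, and their partners are the two alkyne carbons. Two bonds form. C8-C9 forms between the carbon bearing the ester and cyano groups and the carbon bearing the hydrogen. N7-C3 forms between the terminal nitrogen and the carbon bearing the trifluoromethyl group. No bond breaks as drawn. C8-N6 drops to a single bond, and C9-C3, a triple bond in the alkyne, drops to a double bond. N6-N7 is drawn as a double bond on both sides of the reaction, and the formal charges on N6 and N7 are absent from the product. What is new in `COC(=O)[C@@:8]1(C#N)[CH:9]=[C:3](C(F)(F)F)[N:7]=[N:6]1` is a neutral five-membered ring with one nitrogen-nitrogen double bond and one carbon-carbon double bond, and C8 is now a saturated ring carbon, drawn with a defined configuration.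

B3LYP-D3(BJ)/def2-SVP for energies, geometries and harmonic frequencies alike, ideal gases at 298.15 K and 1 atm each; in this class two molecules meet at the saddle point, and barriers count from the separated molecules. Added here are the changes in zero-point energy and thermal enthalpy and the entropy term, which is minus the temperature times the change in entropy. The barrier goes from 14.7 kcal/mol in electronic energy to 26.9 kcal/mol in free energy: by +12.2 kcal/mol. Two molecules become one unit at the saddle point, so free motion turns into vibration: the entropy term alone comes to +11.9 kcal/mol. 227 reactions counted for the class: a median correction of +12.8 kcal/mol, four in five between +11.6 kcal/mol and +14.4 kcal/mol; here it lies inside that range. For a further reaction of the class: its electronic barrier plus 12.8 kcal/mol, margin 1.6 kcal/mol: enough in at least four of five counted reactions. Here: 27.5 kcal/mol by the sum, 26.9 kcal/mol by the calculation: 0.6 kcal/mol apart, inside the margin.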